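In `C#[C:2][CH2:6]/[N:7]=[CH:9]/C>>C[C-:9]=[N+:7]=[CH2:6].C#[CH:2]`, C2-H9 forms, and C9-H9 and C6-C2 break.

The bonds that change in this step: a carbon-hydrogen bond forms, a carbon-carbon bond breaks, a carbon-hydrogen bond breaks and a carbon-nitrogen single bond becomes a double bond; the members of its class, steps that start from one molecule, drawn from two public data sets and recomputed here, share this pattern. The class takes in which changing bonds share an atom and leaves out all else in a structure; in size the members go up to 9 non-hydrogen atoms.

What is the starting molecule? It is a single open chain, an imine. The imine carbon C9 carries a methyl group and H9, and it is doubly bonded to N7. N7 is singly bonded to the methylene carbon C6. C6 is joined to the alkyne carbon C2, and the other alkyne carbon bears one hydrogen.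

Where does each change sit? C6-C2 joins the methylene carbon to the alkyne, and it breaks. C9-H9 is the one bond to hydrogen at the imine carbon, and it breaks too. C2-H9 forms, and C6 and N7 lie between C2 and C9 in the chain of the reactant. C6-N7 rises to a double bond.

What comes out? Two molecules. One is ethyne, whose C2 now bears the former H9. In the other, N7 has two double bonds and a formal positive charge, C9 bears the methyl group and a formal negative charge, and C6 is a methylene end.

One level throughout, B3LYP-D3(BJ)/def2-SVP, gas phase, geometries and harmonic frequencies included; in this class one molecule passes through the saddle point; each barrier is taken from the minimum at the reactant end of the path. Vibrations keep half a quantum each even at absolute zero: the zero-point energy; its change on the way to the saddle point goes into the barrier. This step's barrier: 64.7 kcal/mol in electronic energy, 61.0 kcal/mol with zero-point energy; the correction is -3.7 kcal/mol. Over 38 counted steps of the class: a median correction of -5.7 kcal/mol, -6.3 kcal/mol to -3.9 kcal/mol for four in five; this step's correction lies over that range. To estimate a further step of this class, take 5.7 kcal/mol off its electronic barrier and expect to be within 1.8 kcal/mol, as for at least four in five counted steps. 64.7 kcal/mol less 5.7 kcal/mol leaves 59.0 kcal/mol; computed: 61.0 kcal/mol; the gap, 2.0 kcal/mol, lies outside the margin. This step's electronic barrier is better taken from ωB97M-V/def2-TZVP, which on the same geometries gives 73.3 kcal/mol.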